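Notes to self on this pair, starting from the drawings. In `C=C[C:3]#[N+:6][O-:1]` C3 carries a vinyl group and is triple-bonded to N6, and N6 carries O1. N6 has the formal plus charge and O1 the formal minus charge. In `CO/[CH:9]=[CH:7]/[N+](=O)[O-]` C9 and C7 share a double bond, C9 carries the methoxy group and C7 carries the nitro group. Each alkene carbon also keeps one hydrogen. The two ends of the alkene bear different groups and the two ends of the other partner are different atoms, so there are two ways of joining them.

Path one is the nitro-bearing carbon at oxygen: `C=C[C:3]#[N+:6][O-:1].CO/[CH:9]=[CH:7]/[N+](=O)[O-]>>C=C[C:3]1=[N:6][O:1][C@H:7]([N+](=O)[O-])[C@H:9]1OC`. Here C3-C9 and O1-C7 form. Path two is the nitro-bearing carbon at carbon: `C=C[C:3]#[N+:6][O-:1].CO/[CH:9]=[CH:7]/[N+](=O)[O-]>>C=C[C:3]1=[N:6][O:1][C@@H:9](OC)[C@@H:7]1[N+](=O)[O-]`. Here C3-C7 and O1-C9 form. Both drawn products hold a five-membered ring made of C3, N6, O1, C7 and C9, with the vinyl group still on C3. In both, the carbon-nitrogen bond is drawn double and the old alkene bond is drawn single. The products differ in which group sits on the ring carbon bonded to O1: the nitro group on path one, the methoxy group on path two.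

The forecaster reasoned that the methoxy group would push density onto C7 and that the nitro group would pull density away from C9. It reasoned that C7 would then be the nucleophilic alkene carbon and C9 the electrophilic one. The forecaster reasoned that C3 would be the electrophilic end of the dipole and O1 the nucleophilic end. It reasoned that C3 should then seek C7 and that O1 should seek C9. The forecaster judged that the other pairing would be mismatched at both ends. The forecaster expected that the path with the nitro-bearing carbon at carbon would have the lower barrier. It also guessed a size for the gap between the two barriers.

Energies are given in electronic energy at ωB97M-V/def2-TZVP//B3LYP-D3(BJ)/def2-SVP in the gas phase, unless something else is named, and a barrier is counted from the separated molecules. The blind forecast that the nitro-bearing carbon at carbon path would have the lower barrier holds: the barrier in electronic energy above the separated molecules at ωB97M-V/def2-TZVP//B3LYP-D3(BJ)/def2-SVP in the gas phase on the nitro-bearing carbon at carbon path, 11.7 kcal/mol, is lower than that on the nitro-bearing carbon at oxygen path, 17.5 kcal/mol. On the size of the gap, the blind forecast of 5.0 kcal/mol for the gap by which the nitro-bearing carbon at carbon path would lie below the other, both barriers taken in electronic energy above the separated molecules at ωB97M-V/def2-TZVP//B3LYP-D3(BJ)/def2-SVP in the gas phase, came out 0.8 kcal/mol too small, which counts as a hit. The nitro-bearing carbon at carbon path is favoured over the nitro-bearing carbon at oxygen path, of the paths computed: the barrier in electronic energy above the separated molecules at ωB97M-V/def2-TZVP//B3LYP-D3(BJ)/def2-SVP in the gas phase of the nitro-bearing carbon at carbon path lies 5.8 kcal/mol below that of the nitro-bearing carbon at oxygen path.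

Now the two saddle points. On both paths the reacting atoms at the transition state form a ring of five atoms. By bond order is meant the Wiberg bond order in the IAO basis, by charge the IAO charge, at B3LYP-D3(BJ)/def2-SVP. In the calculation, the transition state is early in both paths. Take path one, where C3-C9 and O1-C7 are the forming bonds. On average the two forming bonds stand at 32% of their change in bond order at the transition state of the nitro-bearing carbon at oxygen path. Within that pair, at the transition state of the nitro-bearing carbon at oxygen path, O1-C7 is less advanced than C3-C9. Over on path two, on average the two forming bonds stand at 27% of their change in bond order at the transition state of the nitro-bearing carbon at carbon path. Setting the two forming bonds of each path against each other, the synchronicity at the transition state of the nitro-bearing carbon at oxygen path, 0.72, is smaller than that at the transition state of the nitro-bearing carbon at carbon path, 0.87.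

At the product end, the reaction energy in electronic energy between the separate, relaxed molecules of the two sides at ωB97M-V/def2-TZVP//B3LYP-D3(BJ)/def2-SVP in the gas phase on the nitro-bearing carbon at carbon path, -49.2 kcal/mol, is lower than that on the nitro-bearing carbon at oxygen path, -43.5 kcal/mol. A second look at the barriers of the same pair: the barrier in electronic energy above the separated molecules at B3LYP-D3(BJ)/def2-SVP in the gas phase on the nitro-bearing carbon at oxygen path, 12.3 kcal/mol, is higher than that on the nitro-bearing carbon at carbon path, 7.0 kcal/mol.

Last come the charges. Path one has C9 with a charge of 0.06 e at the transition state of the nitro-bearing carbon at oxygen path and C7 with a charge of -0.13 e. Path two has C7 with a charge of -0.18 e at the transition state of the nitro-bearing carbon at carbon path and C9 with a charge of 0.14 e. At the dipole carbon, the charge on C3 at the transition state of the nitro-bearing carbon at oxygen path, 0.04 e, and that at the transition state of the nitro-bearing carbon at carbon path, 0.06 e, are about the same. At the dipole oxygen, the charge on O1 at the transition state of the nitro-bearing carbon at oxygen path, -0.27 e, is more positive than that at the transition state of the nitro-bearing carbon at carbon path, -0.35 e. Does the charge on O1 at the transition state go along with the barrier in this pair?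

In this pair the lower barrier in electronic energy above the separated molecules at ωB97M-V/def2-TZVP//B3LYP-D3(BJ)/def2-SVP in the gas phase goes with the more negative charge on O1 at the transition state.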